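At the reactant end of the path, before any bond has started to change, the two molecules stand as drawn: `Brc1ccc([NH2+:8][BH3-:5])cc1.C[C:9](C(F)(F)F)=[O:6]>>Brc1ccc([NH:8][BH2:5])cc1.C[C@H:9](C(F)(F)F)[OH:6]`. The step drawn here, read from left to right, is a transfer of two hydrogens from an amine borane to a carbonyl group.

Where do the two hydrogens start? Both sit on the amine borane `[BH3-:5][NH2+:8]c1ccc(Br)cc1`, which has nitrogen N8 bonded to boron B5. N8 bears a positive formal charge, two hydrogens, one of them H8, and a benzene ring. That ring carries a bromine atom at the position opposite N8. B5 bears a negative formal charge and three hydrogens, one of them H5. The two hydrogens that move thus stand on neighbouring atoms, H8 on nitrogen and H5 on boron.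

What receives them? The other molecule is the ketone `C[C:9](=[O:6])C(F)(F)F`. Its carbonyl carbon C9 is joined to O6 by a double bond and also bears a methyl group and a trifluoromethyl group. O6 is bonded to C9 alone.

Which bonds form? Two do, and each ends on an atom of the carbonyl group. H8-O6 forms, placing the hydrogen from nitrogen on the oxygen. H5-C9 forms, placing the hydrogen from boron on the carbon.

Which bonds break? Two do, and each lies on the amine borane. H8-N8 breaks at nitrogen and B5-H5 breaks at boron. In the same step, C9-O6 drops to a single bond.

What stands at the product end? One product is `[BH2:5][NH:8]c1ccc(Br)cc1`. Its N8 keeps the benzene ring with its bromine atom and one hydrogen, and is still bonded to B5, which keeps two hydrogens. The formal charges of the reactant are gone from both atoms. The other product is the alcohol `C[C@@H:9]([OH:6])C(F)(F)F`. Its C9 now bears four different groups: the methyl group, the trifluoromethyl group, the former H5 and the hydroxyl oxygen O6, which carries the former H8. C9 is drawn as a stereocentre with one definite configuration.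

Counted from the complex of the two partners, the energies are electronic, at B3LYP-D3(BJ)/def2-SVP in the gas phase; how far a bond has come is measured by the share made of its change in Wiberg bond order from end to end of the path. This step's barrier is 6.6 kcal/mol and its reaction energy -25.8 kcal/mol. The saddle point has H8-O6 at 1.45 Å (bond order 0.23), H5-C9 at 1.43 Å (bond order 0.37), H8-N8 at 1.10 Å (bond order 0.66) and B5-H5 at 1.35 Å (bond order 0.55).

On the mean the four forming and breaking bonds have come 32% of their way at the saddle point; the 97 steps of its class computed alike show a median of 38%, eight of ten between 35% and 41%: this step lies under the lower end of that span. Up to a reaction energy of -15.3 kcal/mol, their median, these steps make up the more downhill half, with saddle points at a median of 38%; the other half at 39%: within a point of each other: in this class the two halves do not part; this step is of the more downhill half. From class to class: of the 87 classes computed alike, the third whose median reaction energies are the most downhill (-107.9 kcal/mol to -31.5 kcal/mol) has its classes' saddle points at a median of 27%, the middle third 39%, the third at the uphill end (-9.5 kcal/mol to +39.7 kcal/mol) 51%; this step's class, at -15.3 kcal/mol, is of the middle third; for related steps textbooks know this direction, the more downhill the earlier the saddle point, as the Hammond postulate. Within 3 points of the median of this step's class: there lie eight of ten or more of its steps, and so much a next step of the class has to allow for.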